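`C[Si](C)(C)[C:1]#[N+:2][O-:9].O=C[C:5](Cl)=[CH2:3]`

Two bonds have to be made: C1-C3 forms and O9-C5 forms. None breaks outright. The partners are `C[Si](C)(C)[C:1]#[N+:2][O-:9]` and `O=C[C:5](Cl)=[CH2:3]`, and the outcome is `C[Si](C)(C)[C:1]1=[N:2][O:9][C@:5](Cl)(C=O)[CH2:3]1`.

What else changes in the drawings? C1-N2 drops to a double bond. C3-C5 drops to a single bond. The trimethylsilyl group stays on C1, while chlorine and the aldehyde group stay on C5. C3 is the methylene end of the alkene.

What shape does the saddle point take? The reacting atoms C1, N2, O9, C5 and C3 form a ring of five atoms, and the aldehyde carbonyl group is s-cis to the reacting C3-C5 double bond.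

How high is the climb to this point? A figure means something only once its convention is fixed: barriers are counted from the separated molecules; unless something else is named they are given in electronic energy, in the gas phase, at ωB97M-V/def2-TZVP//B3LYP-D3(BJ)/def2-SVP. In that convention the saddle point stands for a 15.7 kcal/mol barrier in electronic energy above the separated molecules at ωB97M-V/def2-TZVP//B3LYP-D3(BJ)/def2-SVP in the gas phase.

What does the vibrational ground state do to this figure? In the calculation, going from electronic energy to electronic energy with zero-point energy at B3LYP-D3(BJ)/def2-SVP in the gas phase moves the barrier, counted from the separated molecules, by 0.6 kcal/mol, which counts as about the same. The step then shows a 16.3 kcal/mol barrier in electronic energy with zero-point energy above the separated molecules at ωB97M-V/def2-TZVP//B3LYP-D3(BJ)/def2-SVP in the gas phase.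

What comes next along the ladder of energies? The enthalpy of activation is the difference in heat content between the saddle point and the starting molecules, thermal terms included. For this step, going from electronic energy to enthalpy at B3LYP-D3(BJ)/def2-SVP in the gas phase moves the barrier, counted from the separated molecules, by 0.3 kcal/mol, which counts as about the same. The result is a 16.0 kcal/mol barrier in enthalpy above the separated molecules at ωB97M-V/def2-TZVP//B3LYP-D3(BJ)/def2-SVP in the gas phase.

What happens on the way to free energy? Computed with all modes harmonic, going from electronic energy to free energy (harmonic, 1 atm) at B3LYP-D3(BJ)/def2-SVP in the gas phase raises the barrier, counted from the separated molecules, by 12.3 kcal/mol. That corresponds to a 28.0 kcal/mol barrier in free energy (harmonic, 1 atm) above the separated molecules at ωB97M-V/def2-TZVP//B3LYP-D3(BJ)/def2-SVP in the gas phase.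

Does the handling of the softest vibrations matter? With them treated separately, going from electronic energy to free energy (low modes after Grimme, 1 atm) at B3LYP-D3(BJ)/def2-SVP in the gas phase raises the barrier, counted from the separated molecules, by 13.3 kcal/mol. The cycloaddition then has a 29.1 kcal/mol barrier in free energy (low modes after Grimme, 1 atm) above the separated molecules at ωB97M-V/def2-TZVP//B3LYP-D3(BJ)/def2-SVP in the gas phase.

What do other levels make of the same geometries? Side by side, keeping the structures of the saddle point and of the minima on both sides as B3LYP-D3(BJ)/def2-SVP gave them, the barrier in electronic energy above the separated molecules in the gas phase is 9.7 kcal/mol at B3LYP-D3(BJ)/def2-SVP, 15.4 kcal/mol at M06-2X/6-311+G(d,p), 14.1 kcal/mol at ωB97X-D/def2-SVP, 17.1 kcal/mol at ωB97X-D/def2-TZVP and 15.7 kcal/mol at ωB97M-V/def2-TZVP. Taken one at a time, going from B3LYP-D3(BJ)/def2-SVP to ωB97X-D/def2-SVP//B3LYP-D3(BJ)/def2-SVP, in electronic energy in the gas phase, raises the barrier, counted from the separated molecules, by 4.4 kcal/mol. Likewise, going from B3LYP-D3(BJ)/def2-SVP to M06-2X/6-311+G(d,p)//B3LYP-D3(BJ)/def2-SVP, in electronic energy in the gas phase, raises the barrier, counted from the separated molecules, by 5.8 kcal/mol. Finally, going from B3LYP-D3(BJ)/def2-SVP to ωB97X-D/def2-TZVP//B3LYP-D3(BJ)/def2-SVP, in electronic energy in the gas phase, raises the barrier, counted from the separated molecules, by 7.5 kcal/mol.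

One question is left: which standard state is meant? With harmonic modes, the other standard state yields a 26.1 kcal/mol barrier in free energy (harmonic, 1 M) above the separated molecules at ωB97M-V/def2-TZVP//B3LYP-D3(BJ)/def2-SVP in the gas phase. With the soft modes treated separately as well, the same saddle point carries a 27.2 kcal/mol barrier in free energy (low modes after Grimme, 1 M) above the separated molecules at ωB97M-V/def2-TZVP//B3LYP-D3(BJ)/def2-SVP in the gas phase.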